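Student: When someone quotes the barrier of this step, what does that number mean, and how high is it?

Tutor: Start from the drawing: `[N-:4]=[N+:1]=[O:7].CC(=O)OCC[C:6]#[CH:3]>>CC(=O)OCC[c:6]1[o:7][n:1][n:4][cH:3]1`. C3 bears one hydrogen. C6 bears the side chain, where two methylene groups lead to the oxygen of the ester group. In nitrous oxide, N1 stands in the middle, with N4 and O7 at the two ends. Two bonds form: O7-C6 and N4-C3. The drawn product holds a five-membered ring that carries the side chain.

As drawn, from left to right, this step is a 1,3-dipolar cycloaddition of nitrous oxide to an alkyne.

From these structures the forecaster reasoned that nitrous oxide would be a poor partner, with frontier orbitals that would match an unactivated alkyne badly. A rigid linear molecule would have to bend to reach the ring. The ester group was thought to be insulated from the triple bond by two saturated carbons. The forecaster concluded that this step would demand a hard climb. The forecaster judged that two new sigma bonds would be paid for with a pi bond of the alkyne and part of the multiple bonding in nitrous oxide. The product ring was thought to be fragile, with a weak oxygen-nitrogen bond. It reasoned that the step should run only moderately downhill.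

Now we need a convention. The level is ωB97M-V/def2-TZVP//B3LYP-D3(BJ)/def2-SVP in the gas phase, the energies are given in electronic energy and a barrier is counted from the separated molecules, unless something else is named. For this saddle point the calculation gives a 28.1 kcal/mol barrier at ωB97M-V/def2-TZVP//B3LYP-D3(BJ)/def2-SVP in the gas phase, in electronic energy, above the separated molecules. The blind forecast of 28.0 kcal/mol for the barrier in electronic energy above the separated molecules at ωB97M-V/def2-TZVP//B3LYP-D3(BJ)/def2-SVP in the gas phase was 0.1 kcal/mol too low, which counts as a hit.

The two partners also form a complex at the reactant end of the path, and that minimum is a second starting point. The same saddle point also carries a 30.7 kcal/mol barrier at ωB97M-V/def2-TZVP//B3LYP-D3(BJ)/def2-SVP in the gas phase, in electronic energy, above the complex of the two partners. Counted from the complex of the two partners the barrier in electronic energy at B3LYP-D3(BJ)/def2-SVP in the gas phase is 3.7 kcal/mol higher than counted from the separated molecules. Keep basis-set superposition in mind: with a double-zeta basis, partners that sit close use each other's basis functions, so the complex and the saddle point both come out a few kcal/mol too low relative to the separated molecules.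

Next, hold the geometries still and change the method used for the energy. With the saddle point and the minima on both sides kept as optimised at B3LYP-D3(BJ)/def2-SVP, the barrier in electronic energy above the separated molecules in the gas phase comes to 22.5 kcal/mol at B3LYP-D3(BJ)/def2-SVP, 25.9 kcal/mol at B3LYP-D3(BJ)/def2-TZVP, 26.3 kcal/mol at M06-2X/6-31G(d), 27.1 kcal/mol at ωB97X-D/def2-SVP and 28.1 kcal/mol at ωB97M-V/def2-TZVP. Start with the basis set alone: from B3LYP-D3(BJ)/def2-SVP to B3LYP-D3(BJ)/def2-TZVP//B3LYP-D3(BJ)/def2-SVP the barrier, counted from the separated molecules, rises by 3.4 kcal/mol; both barriers are in electronic energy in the gas phase. Now a change of functional: from B3LYP-D3(BJ)/def2-SVP to ωB97X-D/def2-SVP//B3LYP-D3(BJ)/def2-SVP the barrier, counted from the separated molecules, rises by 4.6 kcal/mol; both barriers are in electronic energy in the gas phase. The third comparison swaps both functional and basis: from B3LYP-D3(BJ)/def2-SVP to M06-2X/6-31G(d)//B3LYP-D3(BJ)/def2-SVP the barrier, counted from the separated molecules, rises by 3.8 kcal/mol; both barriers are in electronic energy in the gas phase.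

The last variation is the medium, where at B3LYP-D3(BJ)/def2-SVP, in electronic energy, a conductor-like polarizable continuum model of acetonitrile in place of the gas phase raises the barrier, counted from the separated molecules, by 1.4 kcal/mol. Staying with that solvent, at B3LYP-D3(BJ)/def2-SVP, in electronic energy, the SMD (solvation model based on density) continuum model of acetonitrile in place of the gas phase moves the barrier, counted from the separated molecules, by 0.2 kcal/mol: the two values count as about the same. Moving to the second solvent, at B3LYP-D3(BJ)/def2-SVP, in electronic energy, a conductor-like polarizable continuum model of toluene in place of the gas phase moves the barrier, counted from the separated molecules, by 0.8 kcal/mol: the two values count as about the same. In the last of the four, at B3LYP-D3(BJ)/def2-SVP, in electronic energy, the SMD (solvation model based on density) continuum model of toluene in place of the gas phase moves the barrier, counted from the separated molecules, by 0.0 kcal/mol: the two values count as about the same.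

Where does the step lead? The step has a reaction energy of -46.5 kcal/mol at ωB97M-V/def2-TZVP//B3LYP-D3(BJ)/def2-SVP in the gas phase, in electronic energy, between the separate, relaxed molecules of the two sides. The blind forecast of -21.0 kcal/mol for the reaction energy in electronic energy between the separate, relaxed molecules of the two sides at ωB97M-V/def2-TZVP//B3LYP-D3(BJ)/def2-SVP in the gas phase was 25.5 kcal/mol too high. The path shows a reaction energy of -44.1 kcal/mol at ωB97M-V/def2-TZVP//B3LYP-D3(BJ)/def2-SVP in the gas phase, in electronic energy, between the minima at the two ends of the path. Another value is a reaction energy of -42.9 kcal/mol at B3LYP-D3(BJ)/def2-SVP in the gas phase, in electronic energy, between the minima at the two ends of the path.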